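`C[N:8]=[C:1]=[N:6]C.C1COC([C:2](=[O:5])[OH:9])O1`

Each of the nitrogens N6 and N8 carries a methyl group, and C1 stands between them. On the other partner, C2 carries O5 and O9, O9 bears H9, and the third neighbour of C2 is a ring carbon flanked by two ring oxygens. That ring has five members. The reaction as drawn is `C[N:8]=[C:1]=[N:6]C.C1COC([C:2](=[O:5])[OH:9])O1>>C[NH:8]/[C:1](=[N:6]/C)[O:5][C:2](C1OCCO1)=[O:9]`.

The step drawn here, read from left to right, is an addition of a carboxylic acid to a carbodiimide over a ring of six, giving the O-acylisourea.

Which bonds must change? N8-H9 forms, C1-O5 forms and O9-H9 breaks. In the drawn product N8 bears the former H9, C1 bears O5, and O9 is the carbonyl oxygen on C2. N8-C1 drops to a single bond, O5-C2 drops to a single bond, and C2-O9 rises to a double bond.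

What should one look for along the way? The forecaster reasoned that the proton shift and the bonding at C1 were coupled in one ring, so it expected a path in one stage. The forecaster judged C1-O5 to be the more demanding change, and it expected that bond to form earlier, with the proton following near the end. The forecaster reasoned that turning a cumulated system into a conjugated one should release energy and give an early transition state. The forecaster thought the ring on C2 would make the proton transfer easy and lower the barrier somewhat.

Energies are given in electronic energy at B3LYP-D3(BJ)/def2-SVP in the gas phase, unless something else is named, and a barrier is counted from the complex of the two partners. Bond orders are Wiberg bond orders in the IAO basis and charges are IAO charges.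

Take H9 with its neighbours N8 and O9, and C1 with O5: at 2% of the stretch of the path in which the bonds change the electronic energy at B3LYP-D3(BJ)/def2-SVP in the gas phase is 5.2 kcal/mol above the complex of the two partners, with N8-H9 at 1.62 Å (bond order 0.19), C1-O5 at 2.45 Å (0.03), O9-H9 at 1.02 Å (0.66).

Where does the transition state lie? The transition state lies at 32% of the stretch of the path in which the bonds change. The blind forecast that the transition state would be early does not hold: the three forming and breaking bonds have made 50% of their change in bond order at the transition state, on average: by that measure (under 40% early, over 60% late) it is central; where it lies on the way, in per cent of the stretch, is another measure.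

How high is the barrier? The calculation arrives at a barrier in electronic energy above the complex of the two partners at ωB97M-V/def2-TZVP//B3LYP-D3(BJ)/def2-SVP in the gas phase that comes to 15.6 kcal/mol. Beside it stands a barrier in electronic energy above the complex of the two partners at B3LYP-D3(BJ)/def2-SVP in the gas phase that comes to 14.0 kcal/mol. The blind forecast of 12.0 kcal/mol for the barrier in electronic energy above the complex of the two partners at B3LYP-D3(BJ)/def2-SVP in the gas phase was 2.0 kcal/mol too low, which counts as a hit.

Do the bonds change together or one after the other? Along the path O9-H9 and N8-H9 change together, and along the path C1-O5 lags behind N8-H9. N8-H9 reaches half of its change at 28% of the stretch of the path in which the bonds change, and C1-O5 reaches half of its change at 52% of that stretch. The blind forecast that C1-O5 would change before O9-H9 along the path does not hold: along the path O9-H9 changes before C1-O5.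

On the shape of the path, the forecast that the path would run in one stage holds: the path has a single stage.

Look again at N8-H9, C1-O5 and O9-H9: at 98% of the stretch of the path in which the bonds change the electronic energy at B3LYP-D3(BJ)/def2-SVP in the gas phase is 0.0 kcal/mol above the complex of the two partners, with N8-H9 at 1.02 Å (bond order 0.81), C1-O5 at 1.47 Å (0.84), O9-H9 at 1.73 Å (0.08).

At 98% of that stretch the path is not yet at its end: the energy there lies 6.2 kcal/mol above the minimum at the product end of the path. The calculation gives a -6.2 kcal/mol reaction energy in electronic energy between the minima at the two ends of the path at B3LYP-D3(BJ)/def2-SVP in the gas phase.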